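`CC(C)(C)O[C@@H:5](C)[C:3](=O)[N:6]=[N+:2]=[N-:1]>>CC(C)(C)O[C@@H:5](C)[N:6]=[C:3]=O.[N:2]#[N:1]`

`COC[C@H:5](C)[C:3](=O)[N:6]=[N+:2]=[N-:1]>>COC[C@H:5](C)[N:6]=[C:3]=O.[N:2]#[N:1]`

Each of the two reactions drawn here, read from left to right, is a Curtius rearrangement.

What stays the same in the tert-butoxy member and the methoxymethyl member is the working end of the molecule. Each is an acyl azide: the carbonyl carbon C3 carries its oxygen and the azide chain N6, N2, N1, and C3 is bonded to the stereocentre C5. In each molecule C5 also carries a hydrogen and a methyl group. The bond changes are the same for both members. The C5-C3 bond breaks and the C5-N6 bond forms. The N6-N2 bond breaks, the N2-N1 bond rises to a triple bond, and N2 and N1 leave as dinitrogen. The C3-N6 bond rises to a double bond, and C3 keeps its oxygen. The products are dinitrogen and an isocyanate, with C5 now bonded to N6 of the isocyanate group. The one group that changes sits directly on C5, the atom where one bond forms and another breaks. In the tert-butoxy member it is the tert-butoxy group, joined to C5 through its oxygen. In the methoxymethyl member it is the methoxymethyl group, joined to C5 through its methylene carbon, which carries the ether oxygen.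

The level B3LYP-D3(BJ)/def2-SVP and the gas phase hold for every barrier here; a gap is called only where it is larger than 1.0 kcal/mol; both members' barriers are counted from the reactant at its lowest located minimum; both kinds of energy rest on the geometries computed at B3LYP-D3(BJ)/def2-SVP, and the harmonic frequencies are computed there too; zero-point-corrected means that the zero-point energy of the harmonic vibrations is added to the electronic energy.

In electronic energy one finds a barrier of 33.6 kcal/mol for the tert-butoxy member and of 35.7 kcal/mol for the methoxymethyl member; between the two lies a gap of 2.1 kcal/mol, the tert-butoxy member being the lower.

In the zero-point-corrected energy, the tert-butoxy member has a barrier of 30.8 kcal/mol and the methoxymethyl member one of 32.9 kcal/mol; between the two lies a gap of 2.1 kcal/mol, the tert-butoxy member being the lower.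

The change from electronic energy to the zero-point-corrected energy moves the tert-butoxy member's barrier by -2.8 kcal/mol and the methoxymethyl member's by -2.8 kcal/mol: taken as the methoxymethyl member's barrier less the tert-butoxy member's, the gap is +2.1 kcal/mol before the change and after, no move to the tenth.

Among 297 counted pairs that 203 reactions of the class form, a gap moves by 0.1 kcal/mol in the median where a barrier moves by 3.0 kcal/mol (sizes alone), and by 0.2 kcal/mol or less in eight pairs of ten; 146 of the pairs have a gap that is called in electronic energy: in the zero-point-corrected energy the order is kept in 141 of these, turned round in none and too close to call in 5; this pair is one of those counted.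

Turning to a further pair of the class, the gap in the zero-point-corrected energy is estimated as the gap in electronic energy, plus or minus 0.2 kcal/mol in eight cases of ten; against a gap's 0.1 kcal/mol, a barrier's own median move is 3.0 kcal/mol: twice as much or more; none of these numbers says how accurate the harmonic treatment is.

For this pair the gap's move is 0.0 kcal/mol: within the 0.2 kcal/mol of eight in ten; the pair's order holds: the tert-butoxy member has the lower barrier in electronic energy and in the zero-point-corrected energy.

How often such an estimate holds was counted on some computed cases of the class; for further cases it may hold less often.

With the geometries unchanged, a better level, ωB97M-V/def2-TZVP, gives electronic barriers of 27.8 kcal/mol for the tert-butoxy member and 27.9 kcal/mol for the methoxymethyl member. By those values the two barriers are too close to rank. With zero-point energy, by the same corrections as above, they become 25.0 kcal/mol for the tert-butoxy member and 25.1 kcal/mol for the methoxymethyl member, so there the two barriers are too close to rank.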